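The reactant `[O:2]=[CH:6][CH2:8][C:3](=[O:4])[CH3:7]` carries two carbonyl groups joined through one methylene carbon. C8 is that methylene; on one side it is bonded to the aldehyde carbon C6, which bears O2, and on the other side to the ketone carbon C3, which bears O4 and the methyl carbon C7. The products are `[O+:4]#[C-:3]` and `[O:2]([CH:6]=[CH2:8])[CH3:7]`. Setting the drawings side by side shows what has to change. C3 gives up both of its carbon neighbours: C7-C3 breaks and C3-C8 breaks. The methyl carbon is found on the aldehyde oxygen, so C7-O2 forms. In the remaining skeleton C6-O2 drops to a single bond and C8-C6 rises to a double bond, while in the departing carbon monoxide C3-O4 rises to a triple bond. The reacting atoms C7, C3, C8, C6 and O2 make up a ring of five atoms at the transition state.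

What would one expect from the structures alone? The forecaster reasoned that a methyl group has neither a lone pair nor a pi system to bridge with, so that its carbon should have to be partly bonded to both partners at once, at great cost. The forecaster argued that two carbon-carbon bonds are given up in this step and that the carbon monoxide fragment should be stabilised only late. On these reasons the forecaster expected a very high barrier. The forecaster judged the aldehyde oxygen to be a poor nucleophile toward an alkyl group, and it reasoned that the methyl carbon should be easily loosened from its carbon partner. The forecaster therefore expected a stretched breaking bond to the methyl carbon, a long and weak new bond to oxygen, and bond breaking that should be further advanced than bond making at the saddle point.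

The data set of Grambow, Pattanaik and Green gives the saddle point and the energies at B97-D3/def2-mSVP: enthalpies in the gas phase, each side as the set optimised it, the molecules of a side together as one complex. Ours, at B3LYP-D3(BJ)/def2-SVP on the set's geometries, are the bond orders (Wiberg, IAO basis), the IAO charges and any energy named at that level. The set checked that the motion of the imaginary mode fits the bonds that change, and it reports no path followed down from the saddle point.

How long are the three bonds at the saddle point? The optimised structure has lengths of 2.09 Å for C7-O2 and 2.41 Å for C7-C3 and 2.20 Å for C3-C8 at the transition state. For the new bond to oxygen, the forecast of 2.00 Å for C7-O2 is 0.09 Å shorter than the calculated value and counts as a hit. The forecast of 2.10 Å for C7-C3 is 0.31 Å shorter than the calculated value. How much of each change has been made is told by the bond orders: C3-C8 has made 69% of its change in bond order. Now the two bonds of the methyl carbon. The forecast that C7-C3 would be further along than C7-O2 at the transition state holds: C7-C3 is further along than C7-O2 at the transition state; by the shares of their change, 70% for C7-C3 and 44% for C7-O2. As to the two bonds that C3 gives up, at the transition state, C7-C3 and C3-C8 are about equally far along. The average places the saddle point between the two sides: on average the three forming and breaking bonds stand at 61% of their change in bond order at the transition state, and the transition state is late.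

How high does this structure stand? The calculation finds a barrier of 82.0 kcal/mol above the reactant. On that height, the blind forecast of 70.0 kcal/mol for the barrier lies 12.0 kcal/mol under the calculated value. The comparison of the two sides yields a reaction energy that comes to 25.6 kcal/mol. The way back meets a reverse barrier above the products' complex that comes to 56.4 kcal/mol.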